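`C=C/[CH:3]=[N+:2](/C)[O-:8].C1COC([C:4]#[N:7])O1`

Question: which bonds change in this step, and how high is its barrier? On the nitrone, a vinyl group sits on C3 and a methyl group on N2; on the cyano compound, C4 bears a five-membered ring with two oxygen atoms, joined through the ring carbon that stands between those oxygens. The step as drawn is `C=C/[CH:3]=[N+:2](/C)[O-:8].C1COC([C:4]#[N:7])O1>>C=C[C@@H:3]1[N:2](C)[O:8][C:4](C2OCCO2)=[N:7]1`. The step drawn here, read from left to right, is a 1,3-dipolar cycloaddition of a nitrone to a cyano group. In the nitrone, C3 carries one hydrogen and is doubly bonded to the positively charged N2, which also bears the negatively charged O8. In the cyano compound, C4 is triply bonded to N7. Two bonds form: C3-N7 and O8-C4. C3-N2 drops to a single bond, and N7-C4, triple in the reactant, is drawn double in the product. The product is a five-membered ring running C3, N2, O8, C4, N7, and it carries no formal charges. C3 is a stereocentre there, drawn as one configuration. Every barrier here is an electronic energy at B3LYP-D3(BJ)/def2-SVP; the zero of every barrier is the separated molecules; every structure stays as optimised in the gas phase; a solvent model changes the energy alone. For this step a barrier of 9.8 kcal/mol in the gas phase stands beside one of 13.7 kcal/mol in a conductor-like polarizable continuum model of acetonitrile; the shift with the change of medium is +3.9 kcal/mol. Across the 56 steps counted in this class, the same change of medium shifts the barrier by +4.1 kcal/mol in the median, and by +1.6 kcal/mol to +6.2 kcal/mol in eight of ten; this step belongs to those counted and lies within that span. Should a further step of the class come up, the barrier in the conductor-like model of acetonitrile is estimated as the one in the gas phase plus 4.1 kcal/mol; the margin on that is 2.5 kcal/mol, the farthest that the span runs from its median; that margin is on the change of medium alone; at 2.5 kcal/mol the margin is over half of the median's 4.1 kcal/mol: the rule says which way the barrier shifts rather than how far. Worked through for this step, 9.8 kcal/mol plus 4.1 kcal/mol equals 13.9 kcal/mol; computed in the conductor-like model of acetonitrile, the barrier is 13.7 kcal/mol; the gap, 0.2 kcal/mol, lies inside the margin; without the 4.1 kcal/mol of the rule the gap is 3.9 kcal/mol.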